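The bond to make in `[H]/N=[C:3](/O)[CH:1](O)[C-:2]=[NH2+:7]>>[H]/N=[C:3](O)\[C:2]([NH2:7])=[CH:1]\O` is C3-C2, and the bond to break is C3-C1. The steps of one class all share one pattern of changing bonds between the same elements; in this step a carbon-carbon bond forms, a carbon-carbon bond breaks, a carbon-carbon single bond becomes a double bond and a carbon-nitrogen double bond becomes a single bond; the members are steps that start from one molecule, taken from a public data set and computed anew. Membership goes by the changing bonds and by which of them share an atom, not by what else the molecule bears; the largest member has 10 non-hydrogen atoms.

Reading the reactant: an open chain of three carbons, with C1 in the middle. C3, at one end, carries a hydroxyl group and a double bond to a nitrogen bearing one hydrogen. C1 carries one hydrogen and a hydroxyl group. C2, at the other end, bears no hydrogen; it has a formal negative charge and a double bond to N7. N7 bears two hydrogens and a formal positive charge, which leaves the molecule neutral overall. In this step C3 shifts from C1 to its neighbour C2, taking its hydroxyl group and its nitrogen along. At the saddle point C1, C2 and C3 form a three-membered ring, and N7 lies outside it. C2-N7 drops to a single bond and C2-C1 rises to a double bond. The product has no formal charges: N7 is now an amino group on C2, C2 also bears C3, and C1, at the other end of the new double bond, bears a hydrogen and a hydroxyl group.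

Geometries from B3LYP-D3(BJ)/def2-SVP; on them electronic energies in the gas phase, barriers from the minimum at the reactant end of the path. 24.1 kcal/mol at B3LYP-D3(BJ)/def2-SVP, 26.8 kcal/mol at ωB97M-V/def2-TZVP: this step's barrier moves by +2.7 kcal/mol between the two. For that change the class's median is +3.5 kcal/mol over 137 steps computed alike; eight of ten lie between +1.8 kcal/mol and +5.4 kcal/mol; this step lies inside that span. A next step of this class computed alike: its barrier at B3LYP-D3(BJ)/def2-SVP plus the class's median, give or take 1.9 kcal/mol, is what to expect at ωB97M-V/def2-TZVP: it held in eight of ten or more of these steps. With nothing added this step's barriers at B3LYP-D3(BJ)/def2-SVP and at ωB97M-V/def2-TZVP lie 2.7 kcal/mol apart; adding the median gives 27.6 kcal/mol and leaves 0.8 kcal/mol: within the allowance. This step is itself among the 137 steps counted.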